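How high is the barrier when the chain on the ether oxygen of `C/[CH:9]=[CH:5]/[CH2:10][O:1][c:11]1cc[c:6](OC(=O)OC)[cH:7][cH:8]1` moves onto the ring, and what does the transition state look like?

On seeing the structures, the forecaster reasoned that the ring would give up its aromatic character in this one step. Let us read the drawing with that thought in mind. O1 links the ring carbon C11 to the chain C10, C5, C9, and C9 carries a methyl group. C8 is the ring carbon next to C11, and the carbonate group stands on C6, opposite C11. On the way to `[CH2:10]=[CH:5][C@@H:9](C)[C@H:8]1[CH:7]=[C:6](OC(=O)OC)C=C[C:11]1=[O:1]`, C8-C9 forms and O1-C10 breaks. C11-O1 rises to a double bond, C10-C5 rises to a double bond, and C5-C9 drops to a single bond.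

As drawn, from left to right, this step is a Claisen-type [3,3]-sigmatropic rearrangement of an allyl vinyl or allyl aryl ether, sulfide or amine.

The transition state here is a boat, and its ring holds the six atoms O1, C11, C8, C9, C5 and C10.

The forecaster reasoned that losing the ring's aromatic character would raise the barrier. It expected the boat to cost more than a chair would. The methyl group on C9 should add a mild cost. The forecaster argued that the carbonate group would draw electron density from the ring and slightly slow the attack of C8 on the chain. The forecaster inferred a barrier from these costs.

The transition state itself should be loose and somewhat dissociative. It expected O1-C10 to be well stretched and C8-C9 to be only partly formed. The forecaster judged that the boat would be slightly looser than a chair. It reasoned that neither bond would sit near either end of its change, and it concluded that the transition state would be central.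

Now let us go through the calculation, beginning with the bond being made. In the drawn product this bond stands as C8-C9 at 1.58 Å at the product end of the path, and the optimised transition state has C8-C9 at 2.29 Å at the transition state. The forecast of 2.30 Å for C8-C9 was 0.01 Å too long, which counts as a hit.

The bond being broken starts as O1-C10 at 1.42 Å at the reactant end of the path, and the saddle point has O1-C10 at 2.36 Å at the transition state. The forecast of 2.02 Å for O1-C10 was 0.34 Å too short.

How far has each bond come at that point? For this question, by bond order is meant the Wiberg bond order in the IAO basis, by charge the IAO charge, at B3LYP-D3(BJ)/def2-SVP. At the saddle point the calculation finds a C8-C9 bond order of 0.34 at the transition state and an O1-C10 bond order of 0.17. C8-C9 has made 36% of its change in bond order, and O1-C10 has made 83% of its change in bond order. On average the two forming and breaking bonds stand at 60% of their change in bond order. The blind forecast that the transition state would be central holds: this is a central transition state.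

As for the course of the path, the path has a single stage, and along the path O1-C10 changes before C8-C9. For the timing of the two bonds the calculation gives a synchronicity of 0.61 at the transition state.

The remaining bonds complete the view of the saddle point. The future carbonyl has a C11-O1 bond order of 1.53 at the transition state. The chain shows a C10-C5 bond order of 1.63 and a C5-C9 bond order of 1.33. The carbon ring shows a C8-C11 bond order of 1.15, a C8-C7 bond order of 1.29 and a C7-C6 bond order of 1.51.

Next, look at the charges on the atoms of the two main bonds. For the oxygen, the charge runs from -0.33 e on O1 at the reactant end of the path to -0.47 e on O1 at the transition state. At the other end of the breaking bond, it runs from -0.04 e on C10 at the reactant end of the path to -0.18 e on C10 at the transition state. On the ring side of the forming bond, it runs from -0.19 e on C8 at the reactant end of the path to -0.17 e on C8 at the transition state. On the chain side, it runs from -0.11 e on C9 at the reactant end of the path to -0.04 e on C9 at the transition state.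

That leaves the energies, and with them your question of height. The level is M06-2X/def2-TZVP//B3LYP-D3(BJ)/def2-SVP in the gas phase and the energies are given in electronic energy, unless something else is named; a barrier is counted from the reactant at its lowest located minimum. For the whole step there is a reaction energy of 14.2 kcal/mol in electronic energy between the separate, relaxed molecules of the two sides at M06-2X/def2-TZVP//B3LYP-D3(BJ)/def2-SVP in the gas phase. Reaching the boat transition state takes a 43.7 kcal/mol barrier in electronic energy above the reactant at its lowest located minimum at M06-2X/def2-TZVP//B3LYP-D3(BJ)/def2-SVP in the gas phase. The blind forecast of 37.0 kcal/mol for the barrier in electronic energy above the reactant at its lowest located minimum at M06-2X/def2-TZVP//B3LYP-D3(BJ)/def2-SVP in the gas phase was 6.7 kcal/mol too low.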